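Start with what is drawn: `CC(=O)O/[CH:6]=[CH:5]/[C:9](C)=[CH2:4].C[C:2]#[C:7]C#N>>CC(=O)O[C@H:6]1[CH:5]=[C:9](C)[CH2:4][C:2](C)=[C:7]1C#N`. You have the diene `[CH2:4]=[C:9](C)/[CH:5]=[CH:6]/OC(C)=O` and the alkyne `C[C:2]#[C:7]C#N`. What sits on the reacting atoms? C6 carries the acetoxy group, C7 carries the cyano group, C2 carries a methyl group and C4 is a bare methylene end. A second methyl group stands on C9, the neighbour of C4. Now swap one group: the diene `[CH2:4]=[C:9](C)/[CH:5]=[CH:6]/Cl` meets the same alkyne, with a chlorine atom on C6 in place of the acetoxy group. Where is the change, then? It stands directly on an atom that gains a bond. Two bonds form, C4-C2 and C6-C7, and the drawn product has a ring of six atoms.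

What would you expect from the structures alone? The forecaster reasoned that the cyano group would make the alkyne poor in electrons, so that the barrier would fall as the diene grew richer in them. It reasoned that the acetoxy oxygen would donate through a lone pair, while the carbonyl would pull some of that density back. The forecaster judged that chlorine would be a weak donor at best, with poor overlap and strong inductive withdrawal. The forecaster concluded that the acetoxy member would have the lower barrier, and it guessed how wide the gap would be.

Unless something else is named, an energy here is an electronic energy at ωB97M-V/def2-TZVP on geometries from B3LYP-D3(BJ)/def2-SVP in the gas phase and a barrier is counted from the separated molecules. On the order of the two members, the blind forecast that the acetoxy member would have the lower barrier holds: the barrier in electronic energy above the separated molecules at ωB97M-V/def2-TZVP//B3LYP-D3(BJ)/def2-SVP in the gas phase for the chloro member, 24.1 kcal/mol, is higher than that for the acetoxy member, 19.2 kcal/mol. The blind forecast of 1.5 kcal/mol for the gap by which the acetoxy member would lie below the other, both barriers taken in electronic energy above the separated molecules at ωB97M-V/def2-TZVP//B3LYP-D3(BJ)/def2-SVP in the gas phase, came out 3.4 kcal/mol too small. Put as a plain comparison, the barrier in electronic energy above the separated molecules at ωB97M-V/def2-TZVP//B3LYP-D3(BJ)/def2-SVP in the gas phase of the chloro member lies 4.9 kcal/mol above that of the acetoxy member.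

Now go to the transition states. The group sits on C6. The next bond to ask about is C6-C7. How long is it with the acetoxy group in place? C6-C7 at the transition state of the acetoxy member, 2.57 Å, is longer than C4-C2, 2.09 Å. And with chlorine on C6? C4-C2 at the transition state of the chloro member, 2.09 Å, is shorter than C6-C7, 2.56 Å.

To judge progress you need a measure: bond orders are Wiberg bond orders in the IAO basis, at B3LYP-D3(BJ)/def2-SVP. Which bond has come further in each member? At the transition state of the acetoxy member, C4-C2 is further along than C6-C7, and at the transition state of the chloro member, C6-C7 is less advanced than C4-C2. Set the two members side by side: the two members are about the same in the C4-C2 distance, the C6-C7 distance, the mean share of their change in bond order that the two forming bonds have made and the synchronicity, all at the transition state. Where on the path do they stand? The transition state is early in both members.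

Where does the step end? The reaction energy in electronic energy between the separate, relaxed molecules of the two sides at ωB97M-V/def2-TZVP//B3LYP-D3(BJ)/def2-SVP in the gas phase for the acetoxy member, -64.4 kcal/mol, and that for the chloro member, -64.3 kcal/mol, are about the same.

Finally, read the barriers again with the method behind the geometries: the barrier in electronic energy above the separated molecules at B3LYP-D3(BJ)/def2-SVP in the gas phase for the acetoxy member, 11.9 kcal/mol, is lower than that for the chloro member, 17.0 kcal/mol.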